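Starting from `C[Si](C)(C)C[C:4]1=[CH:3][CH2:5][N:7]=[N:8][C@H:6]1C>>C[Si](C)(C)C/[C:4](=[CH:6]/C)[CH:3]=[CH2:5].[N:8]#[N:7]`, the bonds that have to break are C6-N8 and C5-N7. Atoms that start apart stay apart, and every other change is a change of order between atoms already bonded to each other. C6-C4 rises to a double bond. C3-C5 rises to a double bond. C4-C3 drops to a single bond. N7-N8, drawn as a double bond in the ring, ends as the triple bond of dinitrogen.

Now the starting material itself. It is a six-membered ring, running from C4 through C3, C5, N7 and N8 to C6 and closing back on C4. C4 carries the trimethylsilylmethyl group. C6 carries a methyl group and one hydrogen, and it is the one stereocentre as drawn. C5 is a methylene, and C3 has one hydrogen. The two nitrogens stand side by side, doubly bonded to each other, and each has one ring carbon as its other neighbour: N7 on C5, N8 on C6. Both of those carbons are next to the ring double bond, C5 on C3 and C6 on C4.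

Cut the two carbon-nitrogen bonds and the ring comes apart into two molecules, `[CH2:5]=[CH:3]/[C:4](=[CH:6]\C)C[Si](C)(C)C` and `N#N`. The four carbons C6, C4, C3 and C5 remain as an open chain with two double bonds, so the carbon product is a diene. C5 ends as a terminal methylene, and C3 keeps its hydrogen. C6 has lost its stereocentre and keeps its methyl group, on a double bond drawn with a defined geometry. Silicon keeps all of its bonds, and the trimethylsilylmethyl group stays on C4 throughout.

How high is the barrier to this breakup?

Each number in a solvent rests on single points at the gas-phase geometries, in electronic energy at B3LYP-D3(BJ)/def2-SVP, and is set against the gas phase; the barrier is counted from the minimum at the reactant end of the path; up to 0.5 kcal/mol counts as about the same. In the calculation, this loss of dinitrogen from the ring has a barrier of 13.0 kcal/mol in the gas phase. Acetonitrile raises the barrier by 2.3 kcal/mol in the conductor-like model and raises it by 2.6 kcal/mol in SMD. Toluene raises the barrier by 1.3 kcal/mol in the conductor-like model and raises it by 1.3 kcal/mol in SMD. In the conductor-like model the barrier comes out 1.0 kcal/mol higher in acetonitrile than in toluene. The charges are IAO charges. The labelled atoms are the ring carbons C3, C4, C5 and C6 and the ring nitrogens N7 and N8, and at them C6-N8 and C5-N7 break while C6-C4, C3-C5, N7-N8 and C4-C3 change order. At the transition state the labelled atoms bear about as much charge, signs aside, as at the reactant end of the path. In every 100 steps computed alike whose labelled atoms bear about as much charge, signs aside, at the transition state, acetonitrile in the conductor-like model lowers the barrier in 46, raises it in 18 and leaves it about the same in 36: this step belongs to the 18 with the higher barrier; in SMD acetonitrile raises this step's barrier.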